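Which bonds have to be made and which broken in `C[CH:7]=[N+:4]=[N-:2].COC(=O)C1=CC(=O)[CH:8]=[CH:5]C1=O>>COC(=O)C1=CC(=O)[C@@H:8]2[N:2]=[N:4][C@@H:7](C)[C@@H:5]2C1=O`? C7-C5 and N2-C8 have to be made, and no bond is broken outright. The step drawn here, read from left to right, is a 1,3-dipolar cycloaddition of a diazo compound to an alkene.

What is each molecule? The diazo compound is diazoethane. Its carbon C7 carries a methyl group and one hydrogen and is doubly bonded to N4, which bears the formal positive charge. N4 is doubly bonded to the terminal N2, which bears the formal negative charge.

The alkene partner is a quinone: a six-membered ring with two ketone carbonyls opposite each other and two ring double bonds. One of these, C5-C8, carries a hydrogen on each carbon, and each of its carbons has a carbonyl carbon as ring neighbour. The other ring double bond carries a methyl ester on one carbon and a hydrogen on the other. The carbonyl carbon beside C5 is bonded to the ester-bearing ring carbon; the one beside C8 is bonded to the ring carbon that bears hydrogen.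

Which end joins which? The methyl-bearing C7 joins C5, and the terminal N2 joins C8.

What becomes of the bonds already there? C7-N4 drops to a single bond, and C5-C8 drops to a single bond. N4-N2 is drawn double on both sides of the arrow, and the formal charges on N4 and N2 are gone.

What is new in the product? A five-membered ring of C5, C7, N4, N2 and C8 is fused to the six-membered ring through C5-C8. C5, C7 and C8 each keep one hydrogen and are drawn as stereocentres.

Electronic energies in the gas phase, barriers from the complex of the two partners; both levels on geometries from B3LYP-D3(BJ)/def2-SVP. The two molecules first bind to a complex that lies 12.8 kcal/mol below them at B3LYP-D3(BJ)/def2-SVP; the saddle point lies above that complex and 0.1 kcal/mol below the separated molecules: hence the barriers here count from the complex. The depth of the complex is no sharp number here: in a double-zeta basis close partners borrow each other's basis functions, and that lowers both the complex and the transition state by a few kcal/mol against the separated molecules. From B3LYP-D3(BJ)/def2-SVP to ωB97M-V/def2-TZVP this step's barrier goes from 12.7 kcal/mol to 11.6 kcal/mol: by -1.1 kcal/mol. Of its class 674 steps are computed alike: for them that move has a median of +2.0 kcal/mol, and eight of ten lie between +1.0 kcal/mol and +3.0 kcal/mol: this step lies under the lower end of that span. A next step of this class computed alike: its barrier at B3LYP-D3(BJ)/def2-SVP plus the class's median, give or take 1.0 kcal/mol, is what to expect at ωB97M-V/def2-TZVP: it held in eight of ten or more of these steps. For this step the sum is 14.7 kcal/mol and the barrier at ωB97M-V/def2-TZVP 11.6 kcal/mol: 3.1 kcal/mol apart, outside the allowance; taken as it is, the barrier at B3LYP-D3(BJ)/def2-SVP misses that at ωB97M-V/def2-TZVP by 1.1 kcal/mol; this step is one of the 674 steps counted.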